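The first thought on seeing the structures goes to the reaction they draw: `CC(C)/[C:7](C)=[S+:9]/[O-:1].N#C[C:5]#[C:2]C#N>>CC(C)[C@@:7]1(C)[S:9][O:1][C:2](C#N)=[C:5]1C#N`. As drawn, from left to right, this step is a 1,3-dipolar cycloaddition of a sulfine (a thiocarbonyl oxide) to an alkyne. Partner A is `C/[C:7](=[S+:9]\[O-:1])C(C)C`, which bears O1, C7 and S9, and partner B is `N#C[C:5]#[C:2]C#N`, which bears C2 and C5. In partner A, C7 carries a methyl group and an isopropyl group and is doubly bonded to S9, and S9 carries O1. S9 bears a formal positive charge and O1 a formal negative charge. In partner B, C2 and C5 are joined by a triple bond, and each of them bears a cyano group. Two bonds form, C7-C5 and O1-C2, and they close a five-membered ring of C7, S9, O1, C2 and C5. The product draws C7-S9 as a single bond and C5-C2 as a double bond.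

The forecaster reasoned that the isopropyl and methyl groups on C7 pushed electron density into the dipole. It reasoned that the oxygen end would be the less nucleophilic terminus, which is probably a mistake, as in a sulfine the oxygen is usually the more nucleophilic end. The forecaster argued that the two cyano groups made the alkyne a very electron-poor acceptor. On the forecaster's view of the dipole's two ends, donation from C7 into the alkyne was expected to be the main interaction, so C7-C5 should be the more advanced bond at the transition state, and O1-C2 should trail it. The forecaster concluded that the carbon-oxygen contact would be somewhat longer than the carbon-carbon contact. The forecaster judged that the reactivity of both partners should keep the barrier low. The forecaster inferred that a strong interaction and a substantially exothermic reaction would give an early transition state with long forming bonds.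

For the numbers that follow, the level is ωB97M-V/def2-TZVP//B3LYP-D3(BJ)/def2-SVP in the gas phase and the energies are given in electronic energy, unless something else is named; a barrier is counted from the separated molecules. The frontier orbitals of the free partners are the place to start. The calculation places the HOMO of partner A at -6.3 eV at B3LYP-D3(BJ)/def2-SVP and the LUMO of partner B at -3.3 eV at B3LYP-D3(BJ)/def2-SVP. For the reverse pairing it has the HOMO of partner B at -9.1 eV at B3LYP-D3(BJ)/def2-SVP and the LUMO of partner A at -1.7 eV at B3LYP-D3(BJ)/def2-SVP. The gap from the HOMO of partner A to the LUMO of partner B at B3LYP-D3(BJ)/def2-SVP, 3.0 eV, is smaller than the gap from the HOMO of partner B to the LUMO of partner A at B3LYP-D3(BJ)/def2-SVP, 7.4 eV.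

Next comes the geometry of the saddle point. The optimised structure has C7-C5 at 2.54 Å at the transition state. The forecast of 2.20 Å for C7-C5 is 0.34 Å shorter than the calculated value. The other new contact of the ring comes out with O1-C2 at 1.81 Å. The forecast of 2.35 Å for O1-C2 is 0.54 Å longer than the calculated value. Once the ring has closed, the path ends with C7-C5 at 1.53 Å at the product end of the path and O1-C2 at 1.34 Å.

For the electronic description, the charges are IAO charges and the bond orders are of Wiberg's kind, in the IAO basis, at B3LYP-D3(BJ)/def2-SVP. The two new bonds carry a bond order of 0.21 for C7-C5 at the transition state and a bond order of 0.48 for O1-C2. The other three bonds of the ring carry a bond order of 1.37 for C7-S9, a bond order of 2.11 for C5-C2 and a bond order of 1.06 for S9-O1. Measured against the full change of each new bond, C7-C5 stands at 21% of its change in bond order, and O1-C2 stands at 42% of its change in bond order. The forecast that C7-C5 would lead does not hold: O1-C2 is the more advanced bond and the shorter contact. The two forming bonds have made 32% of their change in bond order on average. As for the position of the saddle point on the path, the blind forecast that the transition state would be early holds: the saddle point is early. Charge has moved between the two molecules at that point: partner A has given up 0.24 e of charge at the transition state, and partner B has taken up 0.24 e of charge at the transition state. The path runs in one stage.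

The energies close the account. For the whole step the calculation arrives at a reaction energy in electronic energy between the separate, relaxed molecules of the two sides at ωB97M-V/def2-TZVP//B3LYP-D3(BJ)/def2-SVP in the gas phase that comes to -52.2 kcal/mol. How high is the climb to the saddle point? Split into distortion and interaction, the 14.3 kcal/mol of electronic energy to distort partner A, the 14.7 kcal/mol of electronic energy to distort partner B and the electronic interaction energy of -21.3 kcal/mol between them add up to the barrier of 7.7 kcal/mol in electronic energy above the separated molecules at B3LYP-D3(BJ)/def2-SVP in the gas phase. The barrier on which this account rests comes out as a barrier of 16.9 kcal/mol in electronic energy above the separated molecules at ωB97M-V/def2-TZVP//B3LYP-D3(BJ)/def2-SVP in the gas phase. The blind forecast of 12.0 kcal/mol for the barrier in electronic energy above the separated molecules at ωB97M-V/def2-TZVP//B3LYP-D3(BJ)/def2-SVP in the gas phase lies 4.9 kcal/mol under the calculated value.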